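The bonds to be made can be read from the drawn reaction `Clc1ccc([N:1]=[N+:5]=[N-:8])cc1.CC[C:3]#[CH:4]>>CC[c:3]1[n:1](-c2ccc(Cl)cc2)[n:5][n:8][cH:4]1`: N1-C3 forms, and N8-C4 forms. Nothing has to break outright. The azide chain keeps its three nitrogens joined, N1 to N5 and N5 to N8, and C3 stays joined to C4. The drawn product holds a ring of five atoms: N1, N5, N8, C4 and C3. Which nitrogen meets which carbon is the same in all four members as drawn. The carbon C3, which bears the varying group, goes to N1, the nitrogen that bears the aryl ring. The carbon C4, which bears a hydrogen, goes to N8, the end of the azide chain. For the ethyl, methyl and methoxy members, the reacting atoms form a ring of five atoms at the transition state.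

What do the atoms bring to these two bonds? In the azide as drawn, `Clc1ccc([N:1]=[N+:5]=[N-:8])cc1`, N5 carries a formal positive charge and N8 a formal negative one. The drawn product carries neither charge. Counting neighbours gives the same account from another side: C3 starts with two and ends with three, C4 also starts with two and ends with three, N1 goes from two to three, and N8 goes from one to two.

What changes from member to member? The azide is one and the same molecule throughout, with a chlorine para to the azide chain on its benzene ring. The alkyne varies: `[CH:4]#[C:3]CC`, `[CH:4]#[C:3]C`, `[CH:4]#[C:3]c1cccs1` and `[CH:4]#[C:3]OC`. Each has a hydrogen on C4 and the varying group on C3. That group stands directly on one of the two carbons that take up a new bond, and in each product it sits on the ring atom bonded to N1, as in `CCc1cnnn1-c1ccc(Cl)cc1`, `Cc1cnnn1-c1ccc(Cl)cc1`, `Clc1ccc(-n2nncc2-c2cccs2)cc1` and `COc1cnnn1-c1ccc(Cl)cc1`.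

Read by the atom that joins the group to C3, the members fall into three sets. The ethyl and the methyl member join through a saturated carbon, and the ethyl chain has one extra carbon at its end. The 2-thienyl member joins through a ring carbon bonded to sulfur, in a ring of four carbons and one sulfur, and its product holds three rings. The methoxy member joins through oxygen, with its methyl group on the far side of that oxygen from C3. Do these sets stay apart in the height of the climb, or does the climb run across them?

How high is the climb? Unless the sentence names something else, read every energy as electronic energy at ωB97M-V/def2-TZVP on geometries from B3LYP-D3(BJ)/def2-SVP in the gas phase and every barrier as measured from the separated molecules. For the two saturated groups, the barrier in electronic energy above the separated molecules at ωB97M-V/def2-TZVP//B3LYP-D3(BJ)/def2-SVP in the gas phase for the ethyl member, 19.6 kcal/mol, and that for the methyl member, 20.2 kcal/mol, are about the same. The calculation then places the remaining two members side by side: the barrier in electronic energy above the separated molecules at ωB97M-V/def2-TZVP//B3LYP-D3(BJ)/def2-SVP in the gas phase for the 2-thienyl member, 18.9 kcal/mol, and that for the methoxy member, 18.2 kcal/mol, are about the same. Across all four stands a range of 2.0 kcal/mol between the lowest and the highest value of the barrier in electronic energy above the separated molecules at ωB97M-V/def2-TZVP//B3LYP-D3(BJ)/def2-SVP in the gas phase in the series. Beside it stands a range of 2.4 kcal/mol between the lowest and the highest value of the barrier in electronic energy above the separated molecules at B3LYP-D3(BJ)/def2-SVP in the gas phase in the series.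

Which other quantity changes from member to member along with these barriers? Take the whole reaction. Each member goes from the same azide and an alkyne to the same ring of five atoms, with the group still in place on C3. The reaction energy is the first quantity to place beside the barrier. As computed, in rising order of the reaction energy in electronic energy between the separate, relaxed molecules of the two sides at ωB97M-V/def2-TZVP//B3LYP-D3(BJ)/def2-SVP in the gas phase: the methoxy member, -77.8 kcal/mol; the ethyl member, -70.6 kcal/mol, and the 2-thienyl member, -70.5 kcal/mol, and the methyl member, -70.3 kcal/mol, about the same.

The next quantity is a length. N1-C3 is the new bond that ends on the carbon bearing the varying group. Where does it stand in each member at the saddle point? Computed, in rising order of the length of N1-C3 at the transition state: the methoxy member, 2.19 Å; the ethyl member, 2.28 Å, and the methyl member, 2.29 Å, about the same; the 2-thienyl member, 2.35 Å.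

Does this distance go along with the barrier?

Among the four members, in two of the three pairs that differ in both, the lower barrier in electronic energy above the separated molecules at ωB97M-V/def2-TZVP//B3LYP-D3(BJ)/def2-SVP in the gas phase goes with the shorter N1-C3 distance at the transition state, in the other one with the longer: the two do not go one way together.

Now the other new bond, N8-C4, whose carbon bears a hydrogen in every member. How do the two distances stand within one member? With a saturated carbon on C3, N1-C3 at the transition state of the ethyl member, 2.28 Å, is longer than N8-C4, 2.09 Å, and N8-C4 at the transition state of the methyl member, 2.08 Å, is shorter than N1-C3, 2.29 Å. With the ring carbon of the 2-thienyl group on C3, N8-C4 at the transition state of the 2-thienyl member, 2.05 Å, is shorter than N1-C3, 2.35 Å. With oxygen on C3, N1-C3 at the transition state of the methoxy member, 2.19 Å, and N8-C4, 2.20 Å, are about the same.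

A distance is one measure of a bond in the making, and bond order is another. The bond orders are of Wiberg's kind, in the IAO basis, at B3LYP-D3(BJ)/def2-SVP. How far has each new bond come? N1-C3 has covered 19% of the way to its product bond order at the transition state of the ethyl member, and N8-C4 has covered 25% of the way to its product bond order. With the methyl group in place of the ethyl group, N1-C3 has covered 19% of the way to its product bond order at the transition state of the methyl member, and N8-C4 has covered 26% of the way to its product bond order. Turning to the group with the sulfur ring, N1-C3 has covered 16% of the way to its product bond order at the transition state of the 2-thienyl member, and N8-C4 has covered 27% of the way to its product bond order. With oxygen on C3, N1-C3 has covered 20% of the way to its product bond order at the transition state of the methoxy member, and N8-C4 has covered 22% of the way to its product bond order. The optimised structure adds that at the transition state of the methoxy member, N8-C4 and N1-C3 are about equally far along.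

And where on the path does the saddle point lie? The transition state is early in all four members.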